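When `C/C=C/C=C/OC(C)=O` meets `C=CC(N)=O`, four products can form: how high is the barrier to each, and what goes with it?

Look at the two partners. In the diene `CC(=O)O/[CH:1]=[CH:6]/[CH:8]=[CH:2]/C` the acetyloxy group stands on C1 and the methyl group on C2, with C6 and C8 between them. In the alkene `NC(=O)[CH:4]=[CH2:3]` the amide group stands on C4, and C3 is the methylene end. What must happen in every case? Two bonds form, one at each end of the diene, and a ring of six atoms closes. Inside that ring, C8-C6 rises to a double bond, while C2-C8 and C6-C1 each drop to a single bond. The double bond of the alkene drops to a single bond as well.

Where, then, is the fork? It lies in which end meets which, and in the name each approach goes by. Path 4 joins C2 to C4 and C1 to C3, goes by the name exo and leads to `CC(=O)O[C@H:1]1[CH:6]=[CH:8][C@@H:2](C)[C@H:4](C(N)=O)[CH2:3]1`. Path 1 joins C2 to C3 and C1 to C4, goes by the name endo and leads to `CC(=O)O[C@@H]1C=C[C@H](C)C[C@@H]1C(N)=O`. Path 3 makes the bonds of path 4 but is endo, and leads to `CC(=O)O[C@@H]1C=C[C@H](C)[C@H](C(N)=O)C1`. Path 2 makes the bonds of path 1 but is exo, and leads to `CC(=O)O[C@H]1C=C[C@@H](C)C[C@@H]1C(N)=O`. At all four transition states the reacting atoms form a ring of six atoms, and the amide carbonyl group is s-cis to the reacting C3-C4 double bond in each.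

Keep one convention in mind: bond orders are Wiberg bond orders in the IAO basis, at B3LYP-D3(BJ)/def2-SVP. Three questions stay open for you. How far has each new bond come at each transition state? How high is each barrier? And does the reaction energy go with the barrier?

Begin with path 4 and its new bonds C2-C4 and C1-C3. What do the distances look like? C2-C4 at the transition state of path 4, 2.43 Å, is longer than C1-C3, 2.08 Å. And the bond orders? The two forming bonds have made 36% of their change in bond order on average at the transition state of path 4.

Turn to path 1, where the ends meet the other way round. C1-C4 at the transition state of path 1, 2.42 Å, is longer than C2-C3, 2.09 Å. Ask the same about the bond orders, and you find that the two forming bonds have made 36% of their change in bond order on average at the transition state of path 1.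

Path 3 has the bonds of path 4 in its endo form. C1-C3 at the transition state of path 3, 2.12 Å, is shorter than C2-C4, 2.36 Å, and the two forming bonds have made 36% of their change in bond order on average at the transition state of path 3.

Path 2, exo, has the bonds of path 1. C2-C3 at the transition state of path 2, 2.12 Å, is shorter than C1-C4, 2.39 Å, and the two forming bonds have made 35% of their change in bond order on average at the transition state of path 2.

Where do these four structures stand on the way from the partners to the ring? The transition state is early in all four paths.

Now for the heights. What follows is electronic energy at ωB97M-V/def2-TZVP on geometries from B3LYP-D3(BJ)/def2-SVP in the gas phase wherever nothing else is named, with each barrier counted from the separated molecules. How high is the barrier of each path? In rising order of the barrier in electronic energy above the separated molecules at ωB97M-V/def2-TZVP//B3LYP-D3(BJ)/def2-SVP in the gas phase: path 1, 14.2 kcal/mol; path 3, 15.9 kcal/mol; path 2, 17.3 kcal/mol, and path 4, 18.3 kcal/mol, about the same. And the verdict between the paths? Path 1 is favoured over path 3, of the paths computed, and the barrier in electronic energy above the separated molecules at ωB97M-V/def2-TZVP//B3LYP-D3(BJ)/def2-SVP in the gas phase of path 1 lies 1.7 kcal/mol below that of path 3. Over the four paths you have a range of 4.1 kcal/mol between the lowest and the highest value of the barrier in electronic energy above the separated molecules at ωB97M-V/def2-TZVP//B3LYP-D3(BJ)/def2-SVP in the gas phase in the series.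

What sets the transition states apart? Take the balance between the two new bonds. In the calculation you find a synchronicity of 0.79 at the transition state of path 4 and a synchronicity of 0.76 at the transition state of path 1. Beside them stand a synchronicity of 0.84 at the transition state of path 3 and a synchronicity of 0.81 at the transition state of path 2. Look once more at path 4, the exo form with C1-C3 and C2-C4: at the transition state of path 4, C1-C3 is further along than C2-C4.

Now the reaction energies. In rising order of the reaction energy in electronic energy between the separate, relaxed molecules of the two sides at ωB97M-V/def2-TZVP//B3LYP-D3(BJ)/def2-SVP in the gas phase: path 2, -48.8 kcal/mol; path 4, -46.7 kcal/mol, and path 1, -46.6 kcal/mol, about the same; path 3, -44.5 kcal/mol. Does the reaction energy go along with the barrier here? Among the four paths, in three of the four pairs that differ in both, the lower barrier in electronic energy above the separated molecules at ωB97M-V/def2-TZVP//B3LYP-D3(BJ)/def2-SVP in the gas phase goes with the higher reaction energy between the separate, relaxed molecules of the two sides, in the other one with the lower; in one further pair the barrier differs though the reaction energy does not.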